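Bonds to make and break, read straight off the drawing `C[C:4](=[CH2:8])[C-:1](C#N)[N+:2](C)=[CH2:7]>>C[C:4]1=[C:1](C#N)[N:2](C)[CH2:7][CH2:8]1`: C7-C8 forms, and nothing is drawn as breaking. In the same step N2-C7 drops to a single bond, C4-C8 drops to a single bond and C1-C4 rises to a double bond.

As drawn, from left to right, this step is a 1,5-electrocyclisation of a C-vinyl azomethine ylide.

A plain walk around the reactant, for my later self. C1 carries the cyano group and the formal negative charge. N2 carries a methyl group and the formal positive charge, and it is joined to C1 on one side and to the methylene end C7 on the other. C4 is bonded to C1, carries a methyl group and bears the other methylene end, C8. So the open chain runs from C7 through N2, C1 and C4 to C8, and its two ends are the atoms of the new bond.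

The product has a five-membered ring with one nitrogen in it. In that ring the cyano group stays on C1, the methyl groups stay on N2 and C4, and the double bond lies between C1 and C4. C7 and C8 are both methylene carbons of the ring.

Conventions come next. These notes keep to the setting, unless another is named: electronic energy, B3LYP-D3(BJ)/def2-SVP, the gas phase, with a barrier measured from the minimum at the reactant end of the path. Also, the bond orders are of Wiberg's kind, in the IAO basis.

Now the path, from the reactant end onward. How high does it go between its two ends? The calculation gives a barrier that comes to 12.4 kcal/mol above the minimum at the reactant end of the path, in electronic energy at B3LYP-D3(BJ)/def2-SVP in the gas phase. Beside it stands a barrier that comes to 12.4 kcal/mol above the minimum at the reactant end of the path, in electronic energy at ωB97M-V/def2-TZVP//B3LYP-D3(BJ)/def2-SVP in the gas phase.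

Where does the transition state lie on the stretch in which the bonds change? 37% of the stretch of the path in which the bonds change lies before the transition state.

And how far has the bond change come at that saddle point? Judged by how far the bond change has come at the transition state, 34% (under 40% early, over 60% late), the transition state is early; the per cent of the stretch says where it lies on the way, which is another measure.

Along the path the bonds change in one stage.

At what point of the stretch is C7-C8 at the middle of its change? C7-C8 reaches half of its change at 49% of the stretch of the path in which the bonds change.

Now the atoms to look at are C7 and C8: the point at 51% of the stretch of the path in which the bonds change has an electronic energy at B3LYP-D3(BJ)/def2-SVP in the gas phase of 10.4 kcal/mol above the minimum at the reactant end of the path, with 2.27 Å for C7-C8 (bond order 0.59).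

Then C7 and C8 again: the point at 96% of that stretch has an energy of -20.8 kcal/mol, with 1.74 Å for C7-C8 (bond order 0.95).

At 96% of that stretch the path is not yet at its end: the energy there lies 15.5 kcal/mol above the minimum at the product end of the path. The step has a -36.3 kcal/mol reaction energy between the minima at the two ends of the path, in electronic energy at B3LYP-D3(BJ)/def2-SVP in the gas phase.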